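The question is how high the barrier of the step `C[c:6]1[n:8][cH:5][cH:10][n:4][n:3]1.CS[C:1](C)=[CH2:11]>>CS[C@@:1]1(C)[C@:6]2(C)[N:8]=[CH:5][C@@H:10]([N:4]=[N:3]2)[CH2:11]1` lies, how long the two new carbon-carbon bonds are at the transition state, and what that transition state looks like. The forecaster could see the structures, the bonds that change, the level, the medium and what was asked; it could see no number of the calculation. The step drawn here, read from left to right, is a Diels-Alder reaction of an azine with an alkene. Partner A is `C[c:6]1[n:8][cH:5][cH:10][n:4][n:3]1`, which bears N3, N4, C5, C6, N8 and C10, and partner B is `[CH2:11]=[C:1](C)SC`, which bears C1 and C11.

Partner A is a six-membered ring that runs C6, N8, C5, C10, N4, N3 and back to C6. C6 bears a methyl group, while C5 and C10 each bear a hydrogen. In partner B, C1 bears a methyl group and a methylthio group, and C11 is a terminal methylene. Two bonds must form, C6-C1 and C10-C11. In the drawn product, N3-N4 and N8-C5 are double bonds and C1-C11 is a single bond.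

The forecaster reasoned that the methylthio group would donate into the alkene and would make C11 the nucleophilic end of partner B. It expected C10-C11 to be the bond that had come further at the transition state. The forecaster thought that C6-C1 would lag, since it would join two substituted carbons. It expected C6-C1 to stay stretched at the transition state and C10-C11 to be clearly shorter. The forecaster reasoned that the barrier would come from the cost of destroying the sextet of the ring, set against the gain from pairing a donor with an acceptor. It expected a further cost from joining two quaternary centres and from placing the nucleophilic end on the less electrophilic ring carbon. From these terms the forecaster inferred a single figure for the barrier. The forecaster judged the transition state as a whole to be central, with one bond well formed and the other barely begun.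

Now the calculation. Unless something else is named, an energy here is an electronic energy at ωB97M-V/def2-TZVP on geometries from B3LYP-D3(BJ)/def2-SVP in the gas phase, and a barrier is counted from the complex of the two partners. For the climb from the complex, the calculation gives a barrier of 30.7 kcal/mol in electronic energy above the complex of the two partners at ωB97M-V/def2-TZVP//B3LYP-D3(BJ)/def2-SVP in the gas phase. The blind forecast of 24.0 kcal/mol for the barrier in electronic energy above the complex of the two partners at ωB97M-V/def2-TZVP//B3LYP-D3(BJ)/def2-SVP in the gas phase came out 6.7 kcal/mol too low. The step as a whole comes with a reaction energy in electronic energy between the minima at the two ends of the path at ωB97M-V/def2-TZVP//B3LYP-D3(BJ)/def2-SVP in the gas phase that comes to -6.6 kcal/mol.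

The saddle point has a single imaginary frequency of 483i cm-1, and the path has a single stage. Its geometry has C6-C1 measuring 2.49 Å at the transition state. The forecast of 2.70 Å for C6-C1 came out 0.21 Å too long. The adduct has C6-C1 measuring 1.60 Å at the product end of the path. The optimised saddle point also has C10-C11 measuring 1.91 Å at the transition state. The forecast of 2.10 Å for C10-C11 came out 0.19 Å too long. In the adduct there is C10-C11 measuring 1.55 Å at the product end of the path.

The frontier levels of the two partners include the HOMO of partner B at -5.8 eV at B3LYP-D3(BJ)/def2-SVP and the LUMO of partner A at -2.1 eV at B3LYP-D3(BJ)/def2-SVP. The gap from the HOMO of partner A to the LUMO of partner B at B3LYP-D3(BJ)/def2-SVP, 6.8 eV, is larger than the gap from the HOMO of partner B to the LUMO of partner A at B3LYP-D3(BJ)/def2-SVP, 3.7 eV. For what happens to the electrons on the path, by bond order is meant the Wiberg bond order in the IAO basis, by charge the IAO charge, at B3LYP-D3(BJ)/def2-SVP. Between the partners, partner B has given up 0.18 e of charge at the transition state, and partner A has taken up 0.18 e of charge at the transition state.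

How far have the bonds come? The two forming bonds carry a bond order of 0.23 for C6-C1 at the transition state and a bond order of 0.54 for C10-C11. Two of the ring bonds carry a bond order of 1.60 for N3-N4 and a bond order of 1.61 for N8-C5. Three further ring bonds carry a bond order of 1.25 for C6-N3, a bond order of 1.17 for N4-C10 and a bond order of 1.27 for C6-N8. The former alkene bond has a bond order of 1.37 for C1-C11. C6-C1 has covered 26% of the way to its product bond order, and C10-C11 has covered 57% of the way to its product bond order. Along the path C10-C11 changes before C6-C1. Of the stretching of the two forming bonds in the imaginary mode, C10-C11 makes up 75%. The step has a synchronicity of 0.62 at the transition state. The two forming bonds have made 41% of their change in bond order on average at the transition state. As for the look of the saddle point, the blind forecast that the transition state would be central holds: this is a central transition state.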